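Two bonds have to be broken in `COC(=O)[C@@H]1C[C@@H:6]2[N:2]=[N:7][C@H:3]1[CH:8]=[N:1]2>>COC(=O)[C@@H]1C[CH:6]=[N:1][CH:8]=[CH:3]1.[N:7]#[N:2]`, C3-N7 and N2-C6, and every other change is a change of order among bonds that are already there. C3-C8 rises to a double bond, C6-N1 rises to a double bond, N7-N2 rises to a triple bond and N1-C8 drops to a single bond.

The reactant `COC(=O)[C@@H]1C[C@H:6]2[N:1]=[CH:8][C@@H:3]1[N:7]=[N:2]2` is a cage. C3 and C6 are its two bridgehead carbons, and three bridges run between them. One bridge is N7 and N2, joined by a double bond. Another is C8 and N1, also joined by a double bond. The third is a saturated pair of carbons: a methylene group on C6 and, on C3, the carbon that bears the ester group. Any two of the bridges close a six-membered ring, so the drawn cage holds three such rings.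

Cut the two bonds named above and the nitrogens N7 and N2 leave as dinitrogen, `N#N`. The other two bridges stay behind as the six-membered ring of `COC(=O)[C@H]1[CH:3]=[CH:8][N:1]=[CH:6]C1`, made of C3, C8, N1, C6, the methylene group and the ester-bearing carbon. The double bond of the bridge between C8 and N1 is given up, and one double bond appears on each side of it, so that the ring carries two double bonds separated by a single bond. The ester group stays on its carbon, and no bond at that carbon changes. How high is the saddle point on the way from the cage to these two molecules?

No structure was relaxed in a solvent: each number there rests on single points at the gas-phase geometries and is set against the gas phase; energies are electronic, at B3LYP-D3(BJ)/def2-SVP, the barrier counted from the minimum at the reactant end of the path; 0.5 kcal/mol or less counts as about the same. The calculation gives this step a barrier of 7.4 kcal/mol in the gas phase. For acetonitrile, the conductor-like model raises the barrier by 1.8 kcal/mol; SMD raises it by 2.3 kcal/mol. For toluene, the conductor-like model raises the barrier by 1.0 kcal/mol; SMD raises it by 1.1 kcal/mol. Of the two solvents in the conductor-like model, acetonitrile gives the higher barrier, by 0.8 kcal/mol. The charges are IAO charges. The labelled atoms are, as drawn, the bridgehead carbons C3 and C6, the bridge atoms C8 and N1, and the bridge nitrogens N2 and N7: at them C3-N7 and N2-C6 break, C3-C8 and C6-N1 rise to double bonds, N7-N2 rises to a triple bond and N1-C8 drops to a single bond. Signs aside, the labelled atoms bear about as much charge at the transition state as at the reactant end of the path. Take 100 steps computed alike whose labelled atoms bear about as much charge, signs aside, at the transition state: acetonitrile in the conductor-like model lowers the barrier in 51 of them, leaves it about the same in 33 and raises it in 16; this step is among the 16 with the higher barrier; in SMD acetonitrile raises this step's barrier.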